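`Cl[c:5]1o[cH:1][cH:4][cH:7]1.O=C/[CH:6]=[CH:9]/c1ccco1`

Two new bonds have to be made, C5-C9 and C1-C6, and none has to be broken outright. The molecule `Cl[c:5]1o[cH:1][cH:4][cH:7]1` supplies the four carbon atoms C5, C7, C4 and C1 of its ring; C5 bears the chlorine, and C5 and C1 are both joined to the ring oxygen. The molecule `O=C/[CH:6]=[CH:9]/c1ccco1` supplies the pair C6 and C9, where C6 carries the aldehyde group and C9 carries a ring of its own with one oxygen atom in it. As C5-C9 forms and C1-C6 forms, C5-C7 drops to a single bond, C4-C1 drops to a single bond and C9-C6 drops to a single bond, while C7-C4 rises to a double bond. The product is `O=C[C@H:6]1[C@@H:1]2O[C@@:5](Cl)([CH:7]=[CH:4]2)[C@@H:9]1c1ccco1`, in which the oxygen bridges C1 and C5. At the saddle point the reacting atoms form a ring of six atoms, and its shape is endo, with the aldehyde carbonyl group s-cis to the reacting C9-C6 double bond. The saddle point and the minima on both sides were optimised at B3LYP-D3(BJ)/def2-SVP in the gas phase; the energies at the two other levels are single points on these structures.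

How high is the barrier of this step, and how does the number depend on the level that is named with it? What does the step from the level of the geometries to each other level do to it? An energy needs its convention: barriers are counted from the separated molecules; unless something else is named they are given in electronic energy, in the gas phase, at B3LYP-D3(BJ)/def2-SVP. The level that shares the name of the functional and the basis set comes next: in electronic energy in the gas phase, the change from B3LYP-D3(BJ)/def2-SVP to B3LYP/def2-SVP//B3LYP-D3(BJ)/def2-SVP raises the barrier, counted from the separated molecules, by 11.5 kcal/mol. Then comes the level with another functional and another basis set: in electronic energy in the gas phase, the change from B3LYP-D3(BJ)/def2-SVP to M06-2X/6-311+G(d,p)//B3LYP-D3(BJ)/def2-SVP moves the barrier, counted from the separated molecules, by 0.0 kcal/mol, which counts as about the same.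

The barriers themselves are given in the same order. For the level of the geometries the calculation finds a barrier in electronic energy above the separated molecules at B3LYP-D3(BJ)/def2-SVP in the gas phase that comes to 18.9 kcal/mol. The single points of the second level yield a barrier in electronic energy above the separated molecules at B3LYP/def2-SVP//B3LYP-D3(BJ)/def2-SVP in the gas phase that comes to 30.4 kcal/mol. The single points of the third level yield a barrier in electronic energy above the separated molecules at M06-2X/6-311+G(d,p)//B3LYP-D3(BJ)/def2-SVP in the gas phase that comes to 18.8 kcal/mol.

What is the energy of the product against the two separate reactants? The optimised structures have a reaction energy in electronic energy between the separate, relaxed molecules of the two sides at B3LYP-D3(BJ)/def2-SVP in the gas phase that comes to -2.2 kcal/mol. For the second level the result is a reaction energy in electronic energy between the separate, relaxed molecules of the two sides at B3LYP/def2-SVP//B3LYP-D3(BJ)/def2-SVP in the gas phase that comes to 8.5 kcal/mol. For the third level the result is a reaction energy in electronic energy between the separate, relaxed molecules of the two sides at M06-2X/6-311+G(d,p)//B3LYP-D3(BJ)/def2-SVP in the gas phase that comes to -8.2 kcal/mol.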